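Student: What does this step do to its atoms, and how high is its barrier?

Tutor: Let us read the groups around the reacting atoms off the drawing, `C[C:3](C(O)O[CH:6]=[O:2])([OH:5])[CH3:9]>>C[C:3](C(O)O[CH:6]([OH:2])[CH3:9])=[O:5]`. C3 is a tertiary carbon: it bears the hydroxyl group O5-H5, the methyl group C9, a second methyl group, and a neighbouring carbon that carries a hydroxyl group of its own. C6 is the formyl carbon of a formate ester: it bears one hydrogen, a double bond to O2, and the ester oxygen that links it to that neighbouring carbon. The class of this step gathers steps that start from one molecule, drawn from two public data sets and recomputed at one level, in each of which, as here, a carbon-carbon bond forms, a hydrogen-oxygen bond forms, a carbon-carbon bond breaks, a hydrogen-oxygen bond breaks, a carbon-oxygen single bond becomes a double bond and a carbon-oxygen double bond becomes a single bond. Of a structure only the changing bonds, and which of them have an atom in common, decide on membership; 10 non-hydrogen atoms is the largest member's size.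

Now put the labels on those changes. The methyl group C9 changes carbon: C9-C3 breaks and C6-C9 forms. The hydrogen H5 changes oxygen: O5-H5 breaks and O2-H5 forms. C3-O5 rises to a double bond, and C6-O2 drops to a single bond. At the saddle point, C3, O5, H5, O2, C6 and C9 form a ring of six atoms. In the product, the formate ester is gone: C3 is a ketone carbon with O5 as its carbonyl oxygen, and C6 is a saturated carbon that bears C9 as a methyl group and O2-H5 as a hydroxyl group.

Measured from the minimum at the reactant end of the path, the two barriers share one level, B3LYP-D3(BJ)/def2-SVP, which also gave geometries and harmonic frequencies; the gas counts as ideal, 1 atm, 298.15 K; in this class one molecule passes through the saddle point. To the electronic barrier are added the changes in zero-point energy and thermal enthalpy and the entropy term, which is minus the temperature times the change in entropy. This step's barrier goes from 71.2 kcal/mol in electronic energy to 67.4 kcal/mol in free energy: by -3.8 kcal/mol. Over 162 counted steps of the class: a median correction of -2.6 kcal/mol, -4.0 kcal/mol to -1.5 kcal/mol for four in five; this step's correction lies inside that range. With only the electronic barrier of a further step in hand: take off 2.6 kcal/mol, keep 1.4 kcal/mol as margin; at least four of five counted steps lay inside. For this step the median correction gives 68.6 kcal/mol, the computed barrier 67.4 kcal/mol: a gap of 1.2 kcal/mol, inside the margin.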